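Start with what is drawn around the reacting atoms. The partner `CC(C)/[CH:5]=[S+:8]/[O-:4]` carries an isopropyl group on C5, and C5 is joined to S8, which holds O4. The alkene `C[C:3](C)=[CH:2]C(F)(F)F` has two methyl groups on C3 and a trifluoromethyl group on C2. In `C[C:3](C)=[CH:2]C=O` a formyl group stands on C2 in its place, and nothing else differs. C5-C2 forms and O4-C3 forms, and the ring that closes holds C5, S8, O4, C3 and C2, five atoms in all. The one change therefore sits on an atom that gains a bond. Both paths here are exo, and the formyl path is s-trans.

The forecaster reasoned that a formyl group conjugated with the alkene would strongly lower its acceptor orbital and would spread charge into the carbonyl at the transition state. The forecaster argued that the trifluoromethyl group would withdraw only inductively and would leave that orbital much higher. The forecaster concluded that the formyl member would have the lower barrier and that swapping a conjugating group for a purely inductive one would open a gap between the two.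

What follows is electronic energy at ωB97M-V/def2-TZVP on geometries from B3LYP-D3(BJ)/def2-SVP in the gas phase wherever nothing else is named, with each barrier counted from the separated molecules. As to the ranking of the two members, the blind forecast that the formyl member would have the lower barrier holds: the barrier in electronic energy above the separated molecules at ωB97M-V/def2-TZVP//B3LYP-D3(BJ)/def2-SVP in the gas phase for the trifluoromethyl member, 16.1 kcal/mol, is higher than that for the formyl member, 13.8 kcal/mol. The blind forecast of 5.0 kcal/mol for the gap by which the formyl member would lie below the other, both barriers taken in electronic energy above the separated molecules at ωB97M-V/def2-TZVP//B3LYP-D3(BJ)/def2-SVP in the gas phase, came out 2.7 kcal/mol too large. In the calculation, the barrier in electronic energy above the separated molecules at ωB97M-V/def2-TZVP//B3LYP-D3(BJ)/def2-SVP in the gas phase of the trifluoromethyl member lies 2.3 kcal/mol above that of the formyl member.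

Now for the two transition states. The charges are IAO charges and the bond orders are of Wiberg's kind, in the IAO basis, at B3LYP-D3(BJ)/def2-SVP. The transition state is early in both members. The group in question stands on C2. The bond to ask about now is C5-C2. The two members are about the same in the share of its change in bond order that C5-C2 has made, the charge on C2 and the charge on C3, all at the transition state.

The next bond to look at is O4-C3. O4-C3 has covered 37% of the way to its product bond order at the transition state of the formyl member, and O4-C3 has covered 32% of the way to its product bond order at the transition state of the trifluoromethyl member. Set against C5-C2 within each member, O4-C3 and C5-C2 are about equally far along at the transition state of the formyl member, and at the transition state of the trifluoromethyl member, C5-C2 and O4-C3 are about equally far along.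

Then come the two atoms of the other partner. At C5, the carbon that bears the isopropyl group, the charge on C5 at the transition state of the formyl member, -0.23 e, is more positive than that at the transition state of the trifluoromethyl member, -0.26 e. At O4 the two structures show -0.71 e on O4 at the transition state of the formyl member and -0.73 e on O4 at the transition state of the trifluoromethyl member.

At the ring end of the step, the reaction energy in electronic energy between the separate, relaxed molecules of the two sides at ωB97M-V/def2-TZVP//B3LYP-D3(BJ)/def2-SVP in the gas phase for the formyl member, -35.7 kcal/mol, is higher than that for the trifluoromethyl member, -38.9 kcal/mol. Finally, for the two barriers, the barrier in electronic energy above the separated molecules at B3LYP-D3(BJ)/def2-SVP in the gas phase for the formyl member, 3.5 kcal/mol, and that for the trifluoromethyl member, 3.7 kcal/mol, are about the same.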